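`Clc1ccccc1/[CH:6]=[CH:2]/[CH:5]=[CH:9]\[CH:3]=[CH2:1]`

Start with the two ends of the chain, and look at what each one carries. C6 bears one hydrogen and an ortho-chlorophenyl ring, with the chlorine on the ring carbon next to the one attached to C6. C1, at the opposite end, is a plain methylene end with two hydrogens and no substituent. Here is the reaction as drawn: `Clc1ccccc1/[CH:6]=[CH:2]/[CH:5]=[CH:9]\[CH:3]=[CH2:1]>>Clc1ccccc1[C@H:6]1[CH2:1][CH:3]=[CH:9][CH:5]=[CH:2]1`. As drawn, from left to right, this step is a 6 pi electrocyclic ring closure.

What is the reactant, then? It is an open chain of six carbons, in the order C6, C2, C5, C9, C3, C1, with three double bonds alternating with two single bonds. The double bonds are C6-C2, C5-C9 and C1-C3. And what does the drawing say about geometry? Across C5-C9 the chain continues cis, and across C6-C2 the aryl ring and C5 stand trans. The inner carbons C2, C5, C9 and C3 each bear one hydrogen, and the aryl ring is the one substituent on the chain.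

Which bonds change? The two ends of the chain meet: C1-C6 forms, and this is the one new bond between atoms that were unconnected. C1-C3 drops to a single bond, C9-C5 drops to a single bond, and C2-C6 drops to a single bond. C3-C9 rises to a double bond, and C5-C2 rises to a double bond.

What is new in the product? It has a six-membered carbon ring, in which C6 now bears a hydrogen, the aryl ring and two ring bonds, and is a stereocentre, while C1 is a ring methylene group.

Electronic energies in the gas phase, barriers from the reactant at its lowest located minimum; both levels on geometries from B3LYP-D3(BJ)/def2-SVP. This step's barrier reads 26.7 kcal/mol at B3LYP-D3(BJ)/def2-SVP and 27.5 kcal/mol at B3LYP-D3(BJ)/def2-TZVP, a move by +0.8 kcal/mol. The 171 steps of its class computed alike show +0.6 kcal/mol in the median for that change, eight of ten between +0.1 kcal/mol and +1.0 kcal/mol: this step lies inside that span. What to allow for on a next step of this class computed alike: 0.5 kcal/mol around the barrier at B3LYP-D3(BJ)/def2-SVP with the class's median added, as in eight of ten or more of these steps. Tried on this step: 27.3 kcal/mol expected, 27.5 kcal/mol found at B3LYP-D3(BJ)/def2-TZVP: off by 0.2 kcal/mol, inside the allowance.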